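`CC(=O)c1ccc([C:6]#[N+:4][CH-:2][C:9](C2CC2)=[O:8])cc1`

Each member of this series carries an aryl group on C6 and a cyclopropyl group on C9, the carbon that also holds the carbonyl oxygen O8, while C2, between N4 and C9, bears one hydrogen. The 4-acetylphenyl member is drawn as `CC(=O)c1ccc([C:6]#[N+:4][CH-:2][C:9](C2CC2)=[O:8])cc1>>CC(=O)c1ccc(-[c:6]2[n:4][cH:2][c:9](C3CC3)[o:8]2)cc1`. In the reactant, N4 carries a formal positive charge, C2 a formal negative charge, and C6-N4 is drawn as a triple bond. One bond forms, C6-O8, and it closes a ring through C6, N4, C2, C9 and O8. C9-O8 drops to a single bond, C6-N4 drops to a double bond, and C2-C9 gains double-bond character. The product is drawn with a five-membered ring that holds one oxygen and one nitrogen.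

The members differ only in the substituent on the aryl ring, which stands outside the atoms that change their bonds. Three members carry it para to C6: the 4-acetylphenyl member, the 4-methoxyphenyl member `COc1ccc([C:6]#[N+:4][CH-:2][C:9](=[O:8])C2CC2)cc1` and the 4-bromophenyl member `[O:8]=[C:9]([CH-:2][N+:4]#[C:6]c1ccc(Br)cc1)C1CC1`. Two carry it meta to C6: the 3-(trifluoromethyl)phenyl member `O=C([CH-][N+]#Cc1cccc(C(F)(F)F)c1)C1CC1` and the 3-methoxyphenyl member `COc1cccc(C#[N+][CH-]C(=O)C2CC2)c1`. The methoxy group therefore appears at both places.

How high is the barrier to closing the ring, and does the place of the substituent alter it? What else shifts from member to member? Throughout, unless something else is named, barriers are counted from the minimum at the reactant end of the path and given in electronic energy, in the gas phase, at ωB97M-V/def2-TZVP//B3LYP-D3(BJ)/def2-SVP. The calculation places the five members in rising order of the barrier in electronic energy above the minimum at the reactant end of the path at ωB97M-V/def2-TZVP//B3LYP-D3(BJ)/def2-SVP in the gas phase: the 3-(trifluoromethyl)phenyl member, 0.6 kcal/mol, and the 4-bromophenyl member, 0.6 kcal/mol, and the 4-methoxyphenyl member, 0.6 kcal/mol, and the 3-methoxyphenyl member, 0.7 kcal/mol, and the 4-acetylphenyl member, 0.7 kcal/mol, about the same. The spread comes to a range of 0.1 kcal/mol between the lowest and the highest value of the barrier in electronic energy above the minimum at the reactant end of the path at ωB97M-V/def2-TZVP//B3LYP-D3(BJ)/def2-SVP in the gas phase in the series.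

How far has the reaction come at the saddle point? By bond order is meant the Wiberg bond order in the IAO basis, by charge the IAO charge, at B3LYP-D3(BJ)/def2-SVP. On the place of the saddle point along the path, the transition state is early in all five members.

Now the other end of the path. What separates the two minima in each member? Here the members stand in rising order of the reaction energy in electronic energy between the minima at the two ends of the path at ωB97M-V/def2-TZVP//B3LYP-D3(BJ)/def2-SVP in the gas phase: the 3-(trifluoromethyl)phenyl member, -47.6 kcal/mol, and the 4-bromophenyl member, -47.4 kcal/mol, and the 4-acetylphenyl member, -46.7 kcal/mol, and the 4-methoxyphenyl member, -46.6 kcal/mol, about the same; the 3-methoxyphenyl member, -45.5 kcal/mol.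

What length separates the two atoms of the new bond at the saddle point? The para-substituted members show a C6-O8 distance of 2.50 Å at the transition state of the 4-acetylphenyl member, a C6-O8 distance of 2.51 Å at the transition state of the 4-methoxyphenyl member and a C6-O8 distance of 2.51 Å at the transition state of the 4-bromophenyl member. The meta-substituted members show a C6-O8 distance of 2.51 Å at the transition state of the 3-(trifluoromethyl)phenyl member and a C6-O8 distance of 2.48 Å at the transition state of the 3-methoxyphenyl member.

Then there is the atom that brings its oxygen lone pair to the new bond. The para-substituted structures have O8 with a charge of -0.50 e at the transition state of the 4-acetylphenyl member, O8 with a charge of -0.52 e at the transition state of the 4-methoxyphenyl member and O8 with a charge of -0.51 e at the transition state of the 4-bromophenyl member. The meta-substituted structures have O8 with a charge of -0.51 e at the transition state of the 3-(trifluoromethyl)phenyl member and O8 with a charge of -0.52 e at the transition state of the 3-methoxyphenyl member.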